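I start with the bonds that change, and I read them off the drawing: `C/[C:6](N)=[C:3](/C)[NH:4][CH2:2]O>>C[C@@H:6](N)/[C:3](C)=[NH+:4]/[CH-:2]O`.

On the left I have an alkene, C3-C6, with a methyl group on each carbon. C6 also bears an amino group. C3 bears the nitrogen N4, which has one hydrogen of its own. N4 is joined to C2, a carbon that holds a hydroxyl group and the hydrogen H2. On the right the former H2 sits on C6. So C2-H2 breaks and C6-H2 forms. C3-C6 drops to a single bond. N4-C3 rises to a double bond. N4 is now drawn with a positive formal charge, C2 with a negative one. One hydrogen travels along the chain C2, N4, C3, C6, from one end to the other. I commit to that reading and go on.

The drawing puts formal charges on N4 and C2 only on the product side. What does the calculation place on these atoms, and on H2 while it is between its two carbons?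

Atom by atom, the IAO charge, at B3LYP-D3(BJ)/def2-SVP, in e at the reactant end of the path, then at the transition state, then at the product end: C2 0.07, 0.06, -0.08; H2 0.10, 0.01, 0.12; C6 0.06, 0.07, 0.01; C3 0.02, -0.10, -0.06; N4 -0.38, -0.28, -0.11.

Where on the path does the change in these charges lie? Here most of the shift in charge on the named atoms comes after the transition state.

Now the bonds. Two of them involve H2 itself, the one to the carbon beside the hydroxyl group and the one to the carbon beside the amino group. The other two are the skeleton in between, the alkene bond and the bond from N4 to the alkene carbon C3.

Reactant end of the path, transition state, product end: in that order, the Wiberg orders (IAO basis, at B3LYP-D3(BJ)/def2-SVP) of the bonds that change: C6-H2 0.00, 0.56, 0.92; C2-H2 0.94, 0.32, 0.01; C3-C6 1.70, 1.21, 1.01; N4-C3 1.05, 1.14, 1.36.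

H2 is let go by C2 and taken up by C6. How far has each of these two events come at the saddle point? For them, the bonds that form or break have come about equally far at the transition state: between 61% and 67% of their change in bond order.

Next I ask what the atoms do as the molecule passes over the top. Is it the hydrogen that moves, and along which of its two bonds? In the frequency analysis, the transition state has a single imaginary frequency of 1170i cm-1; of the stretching of the two forming and breaking bonds in that mode C6-H2 makes up the largest share, 55%.

C6 is the alkene carbon with the amino group and a methyl group, and it becomes the stereocentre drawn in the product. H2 arrives there.

One question is left. How high is the climb for this hydrogen transfer within a single molecule? For this step the computation yields a 77.2 kcal/mol barrier in electronic energy above the minimum at the reactant end of the path at ωB97M-V/def2-TZVP//B3LYP-D3(BJ)/def2-SVP in the gas phase.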